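The bonds to be made and broken in `O=[c:9]1[o:7][n:8][c:6](-[c:5]2ccc(C(F)(F)F)o2)[o:1]1>>O=[C:9]=[O:7].FC(F)(F)c1cc[c:5]([N:8]=[C:6]=[O:1])o1` are these: C5-N8 forms, while C5-C6, N8-O7 and C9-O1 break. As drawn, from left to right, this step is a loss of carbon dioxide from a dioxazolone to an isocyanate (the Lossen type). The reactant `O=[c:9]1[o:7][n:8][c:6](-[c:5]2ccc(C(F)(F)F)o2)[o:1]1` consists of two rings joined by a single bond. One is a five-membered ring of the atoms C9, O7, N8, C6 and O1, read in that order around the ring, and O1 closes it back onto C9. C9 bears an exocyclic oxygen through a double bond and has O7 and O1 as its ring neighbours. O7 is bonded to N8, and N8 is joined to C6 by a double bond. C6 carries O1 and also the second ring. That second ring is a furan, attached to C6 through C5, one of the two carbons beside the furan oxygen. The other carbon beside that oxygen bears a trifluoromethyl group, and the two remaining furan carbons each carry a hydrogen. C5 has no hydrogen. N8, O7 and O1 carry no substituent of their own: each has only its ring bonds.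

Loss of N8-O7 and C9-O1 cuts the five-membered ring into two fragments. One fragment holds C9, its exocyclic oxygen and O7. Within it, O7-C9 rises to a double bond, and this fragment departs as carbon dioxide, `O=[C:9]=[O:7]`. The other fragment holds N8, C6 and O1, and within it C6-O1 rises to a double bond. C6 is then doubly bonded to both N8 and O1, so C5-C6 breaks and the furan parts from C6. C5 takes up N8 as its new partner, and C5-N8 forms. N8 starts out bonded to O7 and C6 and ends up bonded to C5 and C6. The product `[O:1]=[C:6]=[N:8][c:5]1ccc(C(F)(F)F)o1` therefore has the furan on nitrogen, with the chain of N8, C6 and O1 attached at C5. The trifluoromethyl group stays on its furan carbon throughout. One molecule goes in and two come out, and all of these bond changes belong to the same step.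

Counted from the minimum at the reactant end of the path, the energies are electronic, at B3LYP-D3(BJ)/def2-SVP in the gas phase; how far a bond has come is measured by the share made of its change in Wiberg bond order from end to end of the path. The step has a barrier of 40.3 kcal/mol and a reaction energy of -48.6 kcal/mol. At the saddle point C5-N8 measures 2.11 Å (bond order 0.18), C5-C6 measures 1.50 Å (bond order 0.88), N8-O7 measures 1.90 Å (bond order 0.38) and C9-O1 measures 2.12 Å (bond order 0.20). On the mean the four forming and breaking bonds have come 44% of their way at the saddle point; the 65 steps of its class computed alike show a median of 45%, eight of ten between 44% and 46%: this step lies at the lower edge of that span, within a point of its end. Up to a reaction energy of -46.0 kcal/mol, their median, these steps make up the more downhill half, with saddle points at a median of 45%; the other half at 46%: within a point of each other: in this class the two halves do not part; this step is of the more downhill half. Three classes computed alike, in the order of their median reaction energies, each with that median and with the median of how far the bonds have come at its saddle points: this step's class, 65 steps: -46.0 kcal/mol, 45%; a transfer of two hydrogens from an amine borane to a carbonyl group, 97 steps: -15.3 kcal/mol, 38%; a 1,5-electrocyclisation of a vinyldiazo compound to a 3H-pyrazole, 58 steps: -2.4 kcal/mol, 41%. A next step of this step's class has one point to allow for around the class's median: eight of ten or more of its steps keep within that. At the more reliable ωB97M-V/def2-TZVP the median reaction energy for the 1,5-electrocyclisation of a vinyldiazo compound to a 3H-pyrazole would be about -9 kcal/mol in place of -2.4 kcal/mol.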